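`C/[CH:9]=[CH:3]/[N-:8][N+:7]#[C:5]c1ccc([N+](=O)[O-])cc1`

On the two carbons that C5-C9 joins in `C/[CH:9]=[CH:3]/[N-:8][N+:7]#[C:5]c1ccc([N+](=O)[O-])cc1>>C[C@@H:9]1[CH:3]=[N:8][N:7]=[C:5]1c1ccc([N+](=O)[O-])cc1`, the groups differ: C5 bears a phenyl ring with a nitro group para to the point of attachment, and C9 bears a methyl group and one hydrogen. The step drawn here, read from left to right, is a 1,5-electrocyclisation of an N-vinyl nitrile imine. In the open-chain reactant, the atoms C9, C3, N8, N7 and C5 form an unbranched sequence. C9 and C3 are joined by a double bond, drawn trans, with the methyl group at one end and N8 at the other. C3 carries one hydrogen. N8 has a formal negative charge and two neighbours, C3 and N7. N7 has a formal positive charge and is joined by a triple bond to C5, whose second neighbour is the aryl ring. The product is a five-membered ring of three carbons and two adjacent nitrogens, with the aryl ring and the methyl group as its substituents. The one new bond is C5-C9, which closes the ring, and the drawing shows no bond broken outright. C3-C9 drops to a single bond, N8-C3 rises to a double bond, and the triple bond C5-N7 becomes a double bond. N8 and N7 carry no formal charge in the product. C9 has four different neighbours there, namely hydrogen, the methyl carbon, C3 and C5, and is drawn as a stereocentre with a defined configuration. C5 has three neighbours: N7, C9 and the aryl ring. The energies are electronic, in the gas phase; one set of geometries, optimised at B3LYP-D3(BJ)/def2-SVP, serves both levels; reaction energies are differences between the reactant and the product, each at its lowest located minimum. At B3LYP/def2-SVP this step's reaction energy is -31.9 kcal/mol; at B3LYP-D3(BJ)/def2-SVP it is -35.5 kcal/mol: a shift of -3.6 kcal/mol. In this class, with 153 steps counted, the median shift is -1.8 kcal/mol, with eight of ten between -2.5 kcal/mol and -0.8 kcal/mol; among those counted, this step lies under that span. With a further step of this class in hand, its reaction energy at B3LYP/def2-SVP less 1.8 kcal/mol stands for the one at B3LYP-D3(BJ)/def2-SVP, give or take 1.0 kcal/mol, as far as that span reaches from the median; the margin tells how well the one level can stand in for the other in this class, not how accurate either is; 1.0 kcal/mol of margin on a median of 1.8 kcal/mol is more than half: what carries to a further step is the direction of the shift more than its size. This step by the rule: -31.9 kcal/mol less 1.8 kcal/mol comes to -33.7 kcal/mol; the calculation at B3LYP-D3(BJ)/def2-SVP has -35.5 kcal/mol, 1.8 kcal/mol away, outside the margin; without the median shift the two values lie 3.6 kcal/mol apart. This step's reaction energy is better taken from ωB97M-V/def2-TZVP, which on the same geometries gives -49.8 kcal/mol.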